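`C/[N:7]=[N+:1](\C)[N-:3]C.FC(F)(F)[C:5]#[CH:9]>>C[N:7]1[N:1](C)[N:3](C)[C:5](C(F)(F)F)=[CH:9]1`

`C/[N:7]=[N+:1](\C)[N-:3]C.c1csc([C:5]#[CH:9])c1>>C[N:7]1[N:1](C)[N:3](C)[C:5](c2cccs2)=[CH:9]1`

The two reactions drawn here belong to one class: read from left to right, each is a 1,3-dipolar cycloaddition of an azimine to an alkyne.

The single change between the two structures is the group on C5: the trifluoromethyl member carries a carbon with three fluorines there, the 2-thienyl member a five-membered sulfur ring, joined through the ring carbon next to sulfur. The partner in both members is one azimine, a chain of three nitrogens, N7, N1 and N3, each bearing a methyl group, with N7 double-bonded to N1, a formal positive charge on N1 and a formal negative charge on N3. The alkyne has a triple bond between C5 and C9, and C9 carries a hydrogen. In both members two bonds form: N7-C9 and N3-C5. N7-N1 drops to a single bond, and C5-C9 is a double bond in the product. The changed group stands directly on C5, an atom that takes on one of the new bonds, and no bond inside the group changes as drawn. Each product is a neutral five-membered ring, running N7, N1, N3, C5, C9, with three methylated nitrogens in a row and the group on C5, while C9 keeps its hydrogen.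

A barrier means, for both members, the height above the separated molecules; a gap is called only where it is larger than 1.0 kcal/mol; no structure is optimised anew for either level: the geometries are those of B3LYP-D3(BJ)/def2-SVP; the kind of energy and the medium stay the same throughout: electronic energy, in the gas phase.

At B3LYP-D3(BJ)/def2-SVP the barrier is 14.3 kcal/mol for the trifluoromethyl member and 18.6 kcal/mol for the 2-thienyl member, a gap of 4.3 kcal/mol with the trifluoromethyl member as the lower.

The trifluoromethyl member comes to a barrier of 18.0 kcal/mol at B3LYP-D3(BJ)/def2-TZVP, the 2-thienyl member to one of 22.2 kcal/mol; between the two lies a gap of 4.2 kcal/mol, the trifluoromethyl member being the lower.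

Between B3LYP-D3(BJ)/def2-SVP and B3LYP-D3(BJ)/def2-TZVP the two barriers move by +3.7 kcal/mol (the trifluoromethyl member) and +3.6 kcal/mol (the 2-thienyl member); taken as the 2-thienyl member's barrier less the trifluoromethyl member's, the gap is +4.3 kcal/mol at B3LYP-D3(BJ)/def2-SVP and +4.2 kcal/mol at B3LYP-D3(BJ)/def2-TZVP, a move of 0.1 kcal/mol.

Across 532 counted pairs of 359 reactions in this class, a single barrier moves by a median of 5.1 kcal/mol, the gap of a pair by a median of 0.6 kcal/mol, signs left aside; eight of ten gaps keep within 1.4 kcal/mol; 355 of the pairs have a gap that is called at B3LYP-D3(BJ)/def2-SVP: at B3LYP-D3(BJ)/def2-TZVP the order is kept in 311 of these, turned round in none and too close to call in 44; this pair is one of those counted.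

If a further pair of this class is in question, the estimate of the gap at B3LYP-D3(BJ)/def2-TZVP is the gap at B3LYP-D3(BJ)/def2-SVP, to within 1.4 kcal/mol in eight cases of ten; the barriers themselves move at least twice as far: 5.1 kcal/mol in the median against 0.6 kcal/mol; the 1.4 kcal/mol comes from the spread of the gaps' moves and holds nothing of the error of either level.

With 0.1 kcal/mol, the move of this pair's gap lies within the 1.4 kcal/mol that eight of ten keep; the trifluoromethyl member has the lower barrier at B3LYP-D3(BJ)/def2-SVP and at B3LYP-D3(BJ)/def2-TZVP alike: the order holds.

How often such an estimate holds was counted on some computed cases of the class; for further cases it may hold less often.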